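Which bonds change when the chain in `C/[CH:3]=[C:2](O)/[C:5](C)=[N:6]/N>>C[CH:3]1[N:6](N)[C:5](C)=[C:2]1O` closes, and how does the barrier of this step stand among steps of its class?

What is called its class here: steps of two public data sets, computed anew, whose bonds form, break and change in order between the same elements and in the same pattern as this one's.

C3-N6 has to be made, and it is the one bond that forms; no bond breaks. The other three changes are changes of order along the chain. C2-C3 drops to a single bond, C2-C5 rises to a double bond, and C5-N6 drops to a single bond.

The reactant is an open chain in which four labelled atoms stand in the sequence C3, C2, C5, N6. A carbon-carbon double bond joins C3 and C2, a carbon-nitrogen double bond joins C5 and N6, and a single bond joins C2 and C5 between them. C3 bears one hydrogen and a methyl group. C2 bears a hydroxyl group, so this end of the chain is an enol. C5 bears a methyl group. N6 bears an amino group, so the other end is a hydrazone. C3 and N6 are the two ends of the chain, and they are the atoms that become joined. The carbon-oxygen bond at C2 and the nitrogen-nitrogen bond at N6 stand outside the list of bonds that change.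

At the saddle point the reacting atoms form a ring of four atoms.

The product holds a four-membered ring, closed by the new C3-N6 bond, with its one double bond between C2 and C5. N6 now bears its amino group and two ring carbons, and C3 now bears its hydrogen, its methyl group and two ring neighbours.

Counted from the minimum at the reactant end of the path: electronic energies, gas phase, geometries from B3LYP-D3(BJ)/def2-SVP throughout.

Between M06-2X/def2-TZVP and ωB97M-V/def2-TZVP this step's barrier moves by -1.5 kcal/mol: from 46.4 kcal/mol to 44.9 kcal/mol.

Its class, 261 steps computed alike, has a median of -1.6 kcal/mol for that change, with eight of ten from -2.2 kcal/mol to -1.2 kcal/mol: this step lies inside that span.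

Add the class's median to a barrier at M06-2X/def2-TZVP: in eight of ten or more of these steps the sum lay within 0.6 kcal/mol of the barrier at ωB97M-V/def2-TZVP; on a next step of the class allow for as much.

On this step itself 46.4 kcal/mol with the median added gives 44.8 kcal/mol, 0.1 kcal/mol from the 44.9 kcal/mol at ωB97M-V/def2-TZVP: within that allowance; with nothing added the two barriers lie 1.5 kcal/mol apart; this step is one of the 261 steps counted.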